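`CN(C)[C@@H]1[C@@H](C=O)[C@H:6]2[CH:3]=[N:7][C@:1]1(C)[N:9]=[N:2]2`

C1 carries a methyl group and is bonded to N7, to N9 and to the ring carbon that bears the dimethylamino group. C6 carries one hydrogen and is bonded to N2, to C3 and to the ring carbon that bears the aldehyde group. N9 and N2 form a bridge between C1 and C6, joined by a double bond as drawn. C3 and N7 are also joined by a double bond, and N7 links C3 to C1.

The step as drawn is `CN(C)[C@@H]1[C@@H](C=O)[C@H:6]2[CH:3]=[N:7][C@:1]1(C)[N:9]=[N:2]2>>CN(C)[C@@H]1[C@@H](C=O)[CH:6]=[CH:3][N:7]=[C:1]1C.[N:2]#[N:9]`.

The step drawn here, read from left to right, is a retro-Diels-Alder loss of dinitrogen from the bicyclic adduct of an azine and an alkene.

C1-N9 and N2-C6 break, and N9 and N2 leave as dinitrogen. In the ring that stays behind, C6-C3 rises to a double bond, C3-N7 drops to a single bond and C1-N7 rises to a double bond.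

The forecaster expected a very large driving force because a triple bond would form in a small leaving molecule and the ring would gain conjugation. Such a driving force should place the transition state early on the path. The forecaster reasoned that the lone pair on N7 would stabilise the electron deficiency at C1. C6 was expected to have no comparable help, so C1-N9 should change first and N2-C6 should follow. The forecaster pictured a single stage with one transition state and no intermediate. The forecaster concluded with a figure for the barrier that should balance the gain in conjugation against the cost of stretching two carbon-nitrogen single bonds.

Now to the calculation. The level is B3LYP-D3(BJ)/def2-SVP in the gas phase and the energies are given in electronic energy, unless something else is named; a barrier is counted from the minimum at the reactant end of the path. The bond orders are of Wiberg's kind, in the IAO basis.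

The bonds to watch are C1-N9 and N2-C6. At 4% of the stretch of the path in which the bonds change the electronic energy at B3LYP-D3(BJ)/def2-SVP in the gas phase is 2.2 kcal/mol above the minimum at the reactant end of the path, with C1-N9 at 1.59 Å (bond order 0.84), N2-C6 at 1.61 Å (0.85).

Where does the transition state lie? The transition state lies at 26% of the stretch of the path in which the bonds change.

How high is it? The calculation gives a 10.7 kcal/mol barrier in electronic energy above the minimum at the reactant end of the path at ωB97M-V/def2-TZVP//B3LYP-D3(BJ)/def2-SVP in the gas phase. Beside it stands a 7.4 kcal/mol barrier in electronic energy above the minimum at the reactant end of the path at B3LYP-D3(BJ)/def2-SVP in the gas phase. The blind forecast of 20.0 kcal/mol for the barrier in electronic energy above the minimum at the reactant end of the path at B3LYP-D3(BJ)/def2-SVP in the gas phase came out 12.6 kcal/mol too high.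

How far have C1-N9 and N2-C6 come at that point? The blind forecast that the transition state would be early holds: the two breaking bonds have made 39% of their change in bond order at the transition state, on average: by that measure (under 40% early, over 60% late) it is early; where it lies on the way, in per cent of the stretch, is another measure. N2-C6 and C1-N9 are about equally far along at the transition state.

Do the two breaking bonds change one after the other? C1-N9 is half changed at 34% of the stretch of the path in which the bonds change, and N2-C6 is half changed at 33% of that stretch. The blind forecast that C1-N9 would change before N2-C6 along the path stays open: the calculation does not settle it.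

On the shape of the path, the forecast that the path would run in one stage holds: along the path the bonds change in one stage.

The same two bonds, C1-N9 and N2-C6, are the ones to look at once more. At 48% of the stretch of the path in which the bonds change the electronic energy at B3LYP-D3(BJ)/def2-SVP in the gas phase is 0.3 kcal/mol above the minimum at the reactant end of the path, with C1-N9 at 2.03 Å (bond order 0.28), N2-C6 at 2.07 Å (0.27). The point at 48% of that stretch is not the path's end: its energy stands 33.8 kcal/mol above the minimum at the product end of the path. For the whole step the calculation gives a -33.5 kcal/mol reaction energy in electronic energy between the minima at the two ends of the path at B3LYP-D3(BJ)/def2-SVP in the gas phase.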